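`C[C:7](=[N:6]\N)/[C:1](C)=[CH:5]/N`

Which bonds have to be made and broken among C5, N6, C7 and C1? The reaction as drawn is `C[C:7](=[N:6]\N)/[C:1](C)=[CH:5]/N>>C[C:7]1=[C:1](C)[C@H:5](N)[N:6]1N`. In this step, as in every member of its class, a carbon-nitrogen bond forms, a carbon-carbon single bond becomes a double bond, a carbon-carbon double bond becomes a single bond and a carbon-nitrogen double bond becomes a single bond; the members are steps that start from one molecule, all from a public data set and recomputed here. Of a structure only the changing bonds, and which of them have an atom in common, decide on membership; 9 non-hydrogen atoms is the largest member's size.

What is the starting molecule? It is an open chain, with no ring drawn. Its backbone runs C5, C1, C7, N6: C5 is double-bonded to C1, C1 is single-bonded to C7, and C7 is double-bonded to N6.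

What sits on these four atoms? C5 bears one hydrogen and an amino group. C1 and C7 each bear a methyl group. N6 bears an amino group.

Which bonds change? The one new bond is C5-N6, which joins the two ends of the backbone. C1-C5 drops to a single bond. C7-C1 rises to a double bond. C7-N6 drops to a single bond. None of the backbone bonds breaks.

What is new in the product? It holds a four-membered ring of C5, N6, C7 and C1, with its one double bond between C7 and C1. C5 is a stereocentre in the ring, bearing its hydrogen and amino group. N6 is singly bonded to C5, C7 and its amino group.

Both barriers count from the minimum at the reactant end of the path, at B3LYP-D3(BJ)/def2-SVP in the gas phase, with geometries and harmonic frequencies of that level; in this class one molecule passes through the saddle point. Zero-point energy is what a molecule's vibrations keep at absolute zero; a barrier takes in its change from starting point to saddle point. In electronic energy the barrier is 30.5 kcal/mol, with zero-point energy 29.8 kcal/mol: this step's correction comes to -0.7 kcal/mol. Four in five of 212 counted steps of the class show a correction from -2.0 kcal/mol to -0.8 kcal/mol, median -1.3 kcal/mol; this step's correction lies over that range. On a further step of the class take 1.3 kcal/mol off the electronic barrier and keep a margin of 0.7 kcal/mol: that held in at least four of five counted steps. Checked on this step itself: 29.2 kcal/mol from the rule, 29.8 kcal/mol from the calculation, a distance of 0.6 kcal/mol, inside the margin; the margin is the greater distance from the median to an end of the range, so a step past the end nearer the median may still fall inside it.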